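`COC(=O)C[C:9]#[N+:8][S-:1].C/[CH:7]=[CH:5]/C=O`

Bonds to make: C9-C5 and S1-C7, starting from `COC(=O)C[C:9]#[N+:8][S-:1].C/[CH:7]=[CH:5]/C=O>>COC(=O)C[C:9]1=[N:8][S:1][C@@H:7](C)[C@@H:5]1C=O`. The step drawn here, read from left to right, is a 1,3-dipolar cycloaddition of a nitrile sulfide to an alkene. The nitrile sulfide is a methyl ester whose methylene carbon is bonded to C9; C9 is triply bonded to N8, and a single bond joins N8 to S1, with a formal plus on N8 and a formal minus on S1. The alkene is a four-carbon aldehyde: C7 carries a methyl group and a hydrogen, C5 carries the formyl group and a hydrogen, and the methyl and formyl groups are drawn trans across C5-C7. Which end goes where: the carbon end C9 of the nitrile sulfide meets C5, the formyl-bearing carbon, and the sulfur end S1 meets C7, the methyl-bearing carbon. The right side is one molecule, a five-membered ring running C9, N8, S1, C7, C5 and back to C9. Note for later: nothing breaks outright on the drawing. C5-C7 drops to a single bond, C9-N8 is drawn triple on the left and double on the right, and both formal charges are gone. C7 and C5 are stereocentres in the ring, each drawn with a set configuration. The geometries come from B3LYP-D3(BJ)/def2-SVP and stay the same at both levels; by reaction energy is meant the difference between the separate, relaxed molecules of the two sides; all energies are electronic energies in the gas phase. This step's reaction energy is -33.1 kcal/mol at B3LYP/def2-SVP and -43.1 kcal/mol at B3LYP-D3(BJ)/def2-SVP, a shift of -10.0 kcal/mol. Among the 792 steps counted for this class, the shift has its median at -10.1 kcal/mol; -11.9 kcal/mol to -8.1 kcal/mol holds eight of ten; this step is among those counted and lies inside that span. As to a further step of the class, the class's rule gives that step's reaction energy at B3LYP-D3(BJ)/def2-SVP as the one at B3LYP/def2-SVP less 10.1 kcal/mol, give or take 2.0 kcal/mol, as far as that span reaches from the median; that margin is on the change of level alone. For this step the rule yields -33.1 kcal/mol less 10.1 kcal/mol, that is -43.2 kcal/mol; the value computed at B3LYP-D3(BJ)/def2-SVP is -43.1 kcal/mol, a gap of 0.1 kcal/mol, inside the margin. On the same geometries the more reliable ωB97M-V/def2-TZVP gives this step a reaction energy of -50.3 kcal/mol.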